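Here is the step, and look at what sits around the reacting atoms: `c1ccc(cc1)-c1cc(c2ccccc2n1)C(=O)N(c1[c:5]c(c(cc1OC)OC)Cl)C[CH:4]=[CH2:3]>>c1cc(ccc1)-c1nc2ccccc2c(C(=O)N2c3c(cc(OC)c(Cl)[c:5]3[C@H:4]([CH2:3])C2)OC)c1`. C5 is the ring carbon with the open valence, flanked by the carbon that bears chlorine and the carbon that bears the amide nitrogen. The ring also carries two methoxy groups. That nitrogen holds the allyl group: C4 is its inner alkene carbon and C3 its terminal methylene end. The nitrogen also bears a carbonyl group attached to a phenyl-substituted quinoline. Which bonds change? C4-C5 forms, and C3-C4 becomes a single bond. What happens here is a closure of a five-membered ring by an aryl radical at an allyl group.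

What would you expect from these structures? The forecaster reasoned that an aryl radical is very reactive. It expected a strong new sigma bond to outweigh the lost alkene pi bond, so the transition state should be early. The forecaster thought the short tether would demand some angle distortion. It also expected a free-energy penalty for freezing the rotations of the allyl arm. The forecaster expected the forming C4-C5 bond to be long at an early transition state, and it thought the tether might compress that bond slightly.

Now the saddle point. How long is the forming bond there? The computed structure has C4-C5 of length 2.31 Å in the transition structure. The guess of 2.30 Å for C4-C5 is 0.01 Å shorter than the calculated value. For comparison, the finished ring has C4-C5 at 1.53 Å at the product end of the path. And the alkene bond? Three pictures give C3-C4 of length 1.32 Å in the path's first minimum, C3-C4 measuring 1.35 Å at the transition state and C3-C4 measuring 1.48 Å at the path's end.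

How high does the barrier lie? For energies, the zero is the starting minimum, with gas-phase free energy (low modes after Grimme, 298 K, 1 atm). OrbMol v2 (a neural network potential) gave both geometries and energies. The step comes with a 2.7 kcal/mol barrier. The blind guess of 7.0 kcal/mol for the barrier lies 4.3 kcal/mol over the calculated value. And the balance of the whole step? The calculation returns a -31.9 kcal/mol reaction energy between the minima at either end. One starting conformer underlies the barrier. The potential imitates ωB97M-V in def2-TZVPD.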